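With a methyl group on one bridgehead carbon and an allyl group on the ring carbon next to it, the step as drawn is `C=CC[C@H]1C[C@H:4]2[N:9]=[N:7][C@:8]1(C)[N:1]=[N:6]2>>C=CC[C@H]1C[CH:4]=[N:9][N:7]=[C:8]1C.[N:6]#[N:1]`. The step drawn here, read from left to right, is a retro-Diels-Alder loss of dinitrogen from the bicyclic adduct of an azine and an alkene. The two bridgeheads of the reactant are C4 and C8. C8 bears the methyl group and is bonded to the methine carbon that carries the allyl group; C4 bears one hydrogen and is bonded to a ring methylene carbon. Three bridges of two atoms each join C4 and C8: the nitrogen pair N9 and N7, the nitrogen pair N1 and N6, and the two-carbon bridge made of that methylene and that methine. Each ring of the bicycle as drawn has six members. N9 and N6 are bonded to C4, and N7 and N1 are bonded to C8, so each bridgehead holds two carbon-nitrogen single bonds. The two nitrogen bridges are each drawn with a nitrogen-nitrogen double bond, the four nitrogen atoms bear no substituents, and no atom carries a formal charge. The terminal carbon-carbon double bond of the allyl group stands apart from the reacting atoms and is the same on both sides of the arrow. Two bonds break, C8-N1 and N6-C4, and the bridge of N1 and N6 leaves as dinitrogen, `[N:6]#[N:1]`. N1-N6 rises to a triple bond. C8-N7 rises to a double bond, C4-N9 rises to a double bond, and N9-N7 drops to a single bond. What is new in `C=CC[C@H]1C[CH:4]=[N:9][N:7]=[C:8]1C` is a single six-membered ring in which N7 and N9 stand between two carbon-nitrogen double bonds; C8 bears the methyl group, C4 its hydrogen, and the carbon with the allyl group is the one stereocentre left. Counted from the reactant at its lowest located minimum; in this class one molecule passes through the saddle point; all at B3LYP-D3(BJ)/def2-SVP, geometries and harmonic frequencies too, as an ideal gas at 298.15 K and 1 atm. A Gibbs free energy of activation adds to the electronic barrier the changes in zero-point energy, thermal enthalpy and, times minus the temperature, entropy. The barrier goes from 9.3 kcal/mol in electronic energy to 7.0 kcal/mol in free energy: by -2.3 kcal/mol. By itself the entropy term is -0.7 kcal/mol: on one molecule's way to the saddle point, translation and nearly all rotation stay as they were. 214 reactions counted for the class: a median correction of -2.2 kcal/mol, four in five between -2.4 kcal/mol and -1.9 kcal/mol; here it lies inside that range. Taking 2.2 kcal/mol off the electronic barrier of each of these reactions gave the one in free energy to within 0.3 kcal/mol in at least four cases in five: the margin to keep. What the median correction gives here, 7.1 kcal/mol, misses the computed 7.0 kcal/mol by 0.1 kcal/mol: inside the margin.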